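The bonds to be made and broken carry the labels of `C[O:6][CH2:4][N:3](C)[CH2:2]O>>C[N:3]=[CH2:4].C[O:6][CH2:2]O`. This step is classed by the bonds that change in it: a carbon-oxygen bond forms, a carbon-nitrogen bond breaks, a carbon-oxygen bond breaks and a carbon-nitrogen single bond becomes a double bond; the other members are steps that start from one molecule, taken from two public data sets and computed anew, that share this pattern. In the steps of one class the same bonds change and the same ones share an atom; the members have at most 10 non-hydrogen atoms. The reactant is a neutral tertiary amine: N3 carries a methyl group and two methylene carbons, C2 and C4. C2 bears a hydroxyl group, and C4 bears a methoxy group through O6, whose other neighbour is a methyl carbon. Each of C2 and C4 has two hydrogens and stands between a nitrogen and an oxygen. One bond forms, C2-O6; two bonds break, C2-N3 and C4-O6; and C4-N3 rises to a double bond. At the saddle point the reacting atoms C2, N3, C4 and O6 form a ring of four atoms, and each side of that ring is one of these four bonds. One molecule gives two neutral products. The imine `C[N:3]=[CH2:4]` has the new double bond: C4 bears N3 and two hydrogens, and N3 bears C4 and a methyl group. Methoxymethanol, `C[O:6][CH2:2]O`, has the new C2-O6 bond: C2 bears two oxygens, one of a hydroxyl group and one of a methoxy group, and O6 links C2 to the methyl carbon. Both barriers count from the minimum at the reactant end of the path, at B3LYP-D3(BJ)/def2-SVP, with geometries and harmonic frequencies of that level, as an ideal gas at 298.15 K and 1 atm; in this class one molecule passes through the saddle point. A free energy of activation holds more than the electronic barrier: the changes in zero-point energy and thermal enthalpy, and the entropy change times minus the temperature. In free energy the barrier of this step reads 82.9 kcal/mol, in electronic energy 87.7 kcal/mol: they differ by the correction, -4.8 kcal/mol. Taken alone the entropy term amounts to -0.8 kcal/mol; with one molecule, translation is kept and rotation nearly so, and what changes is vibration. Among 134 steps of this class the correction runs from -4.4 kcal/mol to -1.5 kcal/mol in four cases of five, with -2.9 kcal/mol as its median; the step told here lies under that range. A margin of 1.5 kcal/mol around the electronic barrier less 2.9 kcal/mol took in at least four in five of these steps: keep it for a further step. Here: 87.7 kcal/mol less 2.9 kcal/mol leaves 84.8 kcal/mol, against 82.9 kcal/mol computed: 1.9 kcal/mol apart, outside the margin.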